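Student: In what sequence do the bonds of this cyano amide change when it splits, and how high is the climb?

Start with what the drawing shows. The reactant is `C[C@H:1]([C:7]#N)[C:5](=O)[NH2:8]`. C1 is a carbon that bears a methyl group, a hydrogen, the cyano carbon C7 and the carbonyl carbon C5. C5 carries the oxygen and the amino nitrogen N8. The products are `C[CH:1]=[C:5]=O` and `N#[C:7][NH2:8]`. Reading one side against the other, N8-C7 forms, C1-C7 breaks and C5-N8 breaks. C1-C5 rises to a double bond. The atoms C1, C5, N8 and C7 close a ring of four atoms at the transition state, and in effect the cyano group passes from carbon to nitrogen while the amide comes apart.

A forecaster who saw only these structures reasoned as follows. It reasoned that a ring of four atoms would give poor overlap for the new bond while the old bonds are still partly present. It thought that the products would offer little driving force, since an amide bond and a carbon-carbon bond are given up. The forecaster expected a costly barrier for these reasons and committed to a value. The forecaster pictured the lone pair on N8 attacking the cyano carbon, so N8-C7 should change before C5-N8. The ketene would be released only once the nitrogen had largely bonded to C7, the forecaster thought. The path should then show two stages, an addition followed by a fragmentation, around one transition state. That transition state was expected to be central.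

Now walk along the computed path. Two conventions are needed for that: what follows is electronic energy at B3LYP-D3(BJ)/def2-SVP in the gas phase wherever nothing else is named, with each barrier counted from the minimum at the reactant end of the path, and bond orders are Wiberg bond orders in the IAO basis.

At a point on the way up, look at the distance between the nitrogen and the cyano carbon, and at the two bonds that are to be given up: 24% into the stretch of the path in which the bonds change, the electronic energy at B3LYP-D3(BJ)/def2-SVP in the gas phase stands at 55.1 kcal/mol above the minimum at the reactant end of the path; N8-C7 is 1.94 Å long (bond order 0.22), C1-C7 is 1.50 Å long (0.98), C5-N8 is 1.54 Å long (0.90).

Next, look at the same three bonds at the top of the profile: 58% into that stretch the energy stands at 88.0 kcal/mol; N8-C7 is 1.50 Å long (bond order 0.84), C1-C7 is 1.69 Å long (0.65), C5-N8 is 2.01 Å long (0.40).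

The height of that top is the answer to your second question. The path has a barrier in electronic energy above the minimum at the reactant end of the path at B3LYP-D3(BJ)/def2-SVP in the gas phase that comes to 88.0 kcal/mol. A single-point energy on the same geometries yields a barrier in electronic energy above the minimum at the reactant end of the path at ωB97M-V/def2-TZVP//B3LYP-D3(BJ)/def2-SVP in the gas phase that comes to 91.5 kcal/mol. As to the height, the blind forecast of 58.0 kcal/mol for the barrier in electronic energy above the minimum at the reactant end of the path at B3LYP-D3(BJ)/def2-SVP in the gas phase lies 30.0 kcal/mol under the calculated value.

Where along the bond changes does the top lie? The blind forecast that the transition state would be central holds: judged by how far the bond changes have come, the transition state is central.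

Your first question concerned the sequence. For the two bonds that are given up, the calculation finds that along the path C1-C7 lags behind C5-N8. Regarding the new bond and the amide bond, the blind forecast that N8-C7 would change before C5-N8 along the path stays open: the calculation does not settle it.

What remains is the overall form of the path. The forecast that the path would run in two stages does not hold: the path runs in one stage.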